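Start with the groups that flank the moving bond, and take `[Cl:1][c:2]1cc(O)c[c:4](Cl)[c:3]1-[c:6]1[cH:7]c2c(cc(cc2Cl)O)[n:8]1[CH3:5]`, case A, as your first drawing. A neural network potential named OrbMol v2 produced the structures and energies. What flanks C6-C3? Of the four atoms beside the axis of case A, N8 bears a methyl group, C7 bears a hydrogen, C4 bears a chlorine and C2 bears a chlorine. Follow the bond outward and you find, on the N8 side, a five-membered ring fused to a benzene ring that carries its own chlorine and a hydroxy group; on the other side sits a lone benzene ring with a hydroxy group opposite C3.

Now take `[CH3:10][n:15]1s/c(=N/c2ccc(cc2)Br)[n:12][c:9]1-[c:16]1[c:13](cc(Cl)c[cH:11]1)Cl`, case B. And what flanks C9-C16? Next to the axis of case B, N12 is bare, N15 bears a methyl group, C11 bears a hydrogen and C13 bears a chlorine. The five-membered ring here holds N12, N15 and a sulfur atom, and the ring carbon between N12 and the sulfur bears a doubly bonded nitrogen that leads out to a bromophenyl ring. The benzene ring has a second chlorine opposite C16.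

Lay the two drawings side by side. In each, the moving bond links a five-membered ring to a benzene ring, and in each a nitrogen with a methyl group stands on the five-membered side. The flanks part company elsewhere: the benzene ring of case A presents the same group twice, the benzene ring of case B presents two different groups, and the second flank of the five-membered ring is a carbon in case A and a nitrogen in case B. Each shows a biaryl-type turn through the plane.

Now watch the motion in the first drawing. Who meets whom? Going through the plane brings N8 of case A past C2 and C7 past C4. The potential was built to copy ωB97M-V in def2-TZVPD. Keep your eye on the ring planes as you go. The angle between the two ring planes of case A moves from about 80° through 19° in the transition state to about 85°. Where N8 of case A passes C2, H5···Cl1 closes to 2.55 Å in the transition state. Numbers mean gas-phase electronic energy, measured from the starting minimum. Crossing costs you a 30.6 kcal/mol barrier for case A. A single starting conformer stands behind each barrier. And what about the far side? The end minus the start of case A comes to 0.2 kcal/mol, and the two count as level.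

Turn to the second drawing and ask the same question: who passes whom? Going through the plane brings N15 of case B past C11 and N12 past C13. Notice the partners: each passage pairs a nitrogen with a benzene flank. At the transition state the twist about C9-C16 of case B comes to 1°; it is about 65° at the start and about 65° at the end. At the saddle point, where N15 of case B meets C11, H10···H11 is down to 2.01 Å. The climb here reaches a saddle point 12.3 kcal/mol above the start for case B. Each molecule has a single located transition state here, and others may exist. And the far side of this path? The end minus the start of case B comes to 0.3 kcal/mol, and the two count as level. From case B to case A the barrier goes up by 18.3 kcal/mol. Before you credit the flanks alone, look back at the drawings: the fused benzene ring and both hydroxy groups of case A, and the bromophenyl arm of case B, all lie away from the moving bond. The molecules differ in more than the groups next to the axis.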